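Student: If I see only the drawn structures of this fragmentation, how high a barrier and what kind of transition state would I come to, and what does the calculation say?

Tutor: Let us go the way a forecaster went who had nothing but the structures. The forecaster pictured a single cyclic event in which a hydrogen crosses a ring of reacting atoms while a carbon-carbon bond opens.

The drawing itself is quickly read. The reactant is `C[C:7](=[CH2:1])[CH:8](N)[CH:5](C)[CH3:9]`. C7 carries a methyl group and the terminal methylene C1; next to it stands C8 with the amino group; C8 is joined to C5, which bears two methyl groups, one of them C9 with the hydrogen H9. The products are propene, `C[CH:5]=[CH2:9]`, and `C[C:7]([CH3:1])=[CH:8]N`. For that to happen, C1-H9 forms, H9-C9 breaks and C8-C5 breaks. In the drawn structures C5-C9 rises to a double bond, C7-C8 rises to a double bond, and C1-C7 drops to a single bond. The reacting atoms C1, C7, C8, C5, C9 and H9 make up a ring of six at the transition state.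

Now the reasoning toward the barrier. The forecaster reasoned that a plain hydrocarbon of this kind would face a high barrier, since a strong bond to hydrogen and a carbon-carbon bond would both have to stretch before the new bonds give anything back. It reasoned that the amino group on C8 should feed electron density into the developing double bond, and that the methyl group on C7 should support the same fragment. The forecaster thought that the conjugated amine product should make the reaction cost less energy, and that this should pull the transition state down. The barrier was therefore expected somewhat below the usual hydrocarbon value.

On geometry, the forecaster pictured the hydrogen roughly midway between its two carbons. It reasoned that the donor substitution should push the carbon-carbon cleavage along, so that this bond should be clearly stretched yet short of separation. The forecaster judged that bond order would be shared out evenly round the ring, so the transition state should be central.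

So much for the expectation; now the optimised saddle point, beginning with the hydrogen. It has H9-C9 at 1.10 Å at the reactant end of the path, and then H9-C9 at 1.36 Å at the transition state. For this distance, the forecast of 1.38 Å for H9-C9 is 0.02 Å longer than the calculated value and counts as a hit. On the other side of the hydrogen the structure has C1-H9 at 1.41 Å.

Next the carbon-carbon bond that opens. It starts with C8-C5 at 1.55 Å at the reactant end of the path, and the saddle point shows C8-C5 at 2.24 Å at the transition state. The forecast of 2.20 Å for C8-C5 is 0.04 Å shorter than the calculated value and counts as a hit.

How far have the bonds come? A word on terms: by bond order is meant the Wiberg bond order in the IAO basis, by charge the IAO charge, at B3LYP-D3(BJ)/def2-SVP. Going round the three bonds, C1-H9 stands at 46% of its change in bond order at the transition state, H9-C9 stands at 50% of its change in bond order, and C8-C5 stands at 62% of its change in bond order. Over the set, the three forming and breaking bonds have made 53% of their change in bond order on average. On the place of the saddle point along the path, the blind forecast that the transition state would be central holds: the saddle point is central.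

The vibration that carries the molecule over the top is a single imaginary frequency of 1419i cm-1.

Only the energy is left. The convention is this: the level is ωB97M-V/def2-TZVP//B3LYP-D3(BJ)/def2-SVP in the gas phase and the energies are given in electronic energy, unless something else is named; a barrier is counted from the minimum at the reactant end of the path. The fragmentation comes with a reaction energy of 18.8 kcal/mol in electronic energy between the minima at the two ends of the path at ωB97M-V/def2-TZVP//B3LYP-D3(BJ)/def2-SVP in the gas phase. For the climb itself, with the saddle point and the minima on both sides kept as optimised at B3LYP-D3(BJ)/def2-SVP, the barrier in electronic energy above the minimum at the reactant end of the path in the gas phase comes to 51.8 kcal/mol at B3LYP-D3(BJ)/def2-SVP, 58.2 kcal/mol at M06-2X/def2-TZVP and 60.2 kcal/mol at ωB97M-V/def2-TZVP. Set against that last value, the blind forecast of 50.0 kcal/mol for the barrier in electronic energy above the minimum at the reactant end of the path at ωB97M-V/def2-TZVP//B3LYP-D3(BJ)/def2-SVP in the gas phase lies 10.2 kcal/mol under the calculated value.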